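`O=[C:5]1[CH2:4][C:6](c2ncco2)=[C:9](C(F)(F)F)[CH2:1][O:8]1`

Structures first: an oxazole ring sits on C6 and a trifluoromethyl group on C9, with a double bond between C6 and C9. Next to them stand two methylene carbons, C4 on the C6 side and C1 on the C9 side. C4 is bonded to the carbonyl carbon C5, C1 to the ring oxygen O8, and O8 to C5. The drawn ring has six atoms, five carbons and one oxygen. The reaction as drawn: `O=[C:5]1[CH2:4][C:6](c2ncco2)=[C:9](C(F)(F)F)[CH2:1][O:8]1>>O=[C:5]=[O:8].FC(F)(F)[C:9]([C:6](c1ncco1)=[CH2:4])=[CH2:1]`.

So C4-C5 and C1-O8 break. C4-C6 and C9-C1 rise to double bonds, C6-C9 drops to a single bond, and O8-C5 rises to a double bond. The step drawn here, read from left to right, is a retro-hetero-Diels-Alder loss of carbon dioxide from a 3,6-dihydro-2-pyranone to a diene.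

The forecaster reasoned that carbon dioxide is a poor dienophile and that the reverse step would inherit that reluctance. It expected the oxazolyl group and the trifluoromethyl group to trim the barrier. The forecaster argued, mistakenly, that the bonds of this ring are weaker than carbon-carbon bonds; most of them, including the breaking C4-C5, are themselves carbon-carbon bonds. For the overall energy, the forecaster reasoned that the stability of carbon dioxide and the conjugation of the new diene with the oxazole ring would nearly offset the loss of two sigma bonds. It expected the step to end mildly uphill on the electronic surface.

Time for energies. What follows is electronic energy at ωB97M-V/def2-TZVP on geometries from B3LYP-D3(BJ)/def2-SVP in the gas phase wherever nothing else is named, with each barrier counted from the reactant at its lowest located minimum. For the saddle point the calculation has a 47.2 kcal/mol barrier in electronic energy above the reactant at its lowest located minimum at ωB97M-V/def2-TZVP//B3LYP-D3(BJ)/def2-SVP in the gas phase. The blind forecast of 44.0 kcal/mol for the barrier in electronic energy above the reactant at its lowest located minimum at ωB97M-V/def2-TZVP//B3LYP-D3(BJ)/def2-SVP in the gas phase was 3.2 kcal/mol too low.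

Zero-point energy comes in next and brings a 44.7 kcal/mol barrier in electronic energy with zero-point energy above the reactant at its lowest located minimum at ωB97M-V/def2-TZVP//B3LYP-D3(BJ)/def2-SVP in the gas phase. For that correction alone, going from electronic energy to electronic energy with zero-point energy at B3LYP-D3(BJ)/def2-SVP in the gas phase lowers the barrier, counted from the reactant at its lowest located minimum, by 2.5 kcal/mol. Enthalpy is the next kind, with a 44.7 kcal/mol barrier in enthalpy above the reactant at its lowest located minimum at ωB97M-V/def2-TZVP//B3LYP-D3(BJ)/def2-SVP in the gas phase. Going from electronic energy to enthalpy at B3LYP-D3(BJ)/def2-SVP in the gas phase lowers the barrier, counted from the reactant at its lowest located minimum, by 2.4 kcal/mol.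

Next is the activation quantity that enters a rate equation, the difference between the saddle point and the reactant at a given temperature with heat and disorder both counted. Here the step has a 44.9 kcal/mol barrier in free energy (harmonic, 1 atm) above the reactant at its lowest located minimum at ωB97M-V/def2-TZVP//B3LYP-D3(BJ)/def2-SVP in the gas phase. Going from electronic energy to free energy (harmonic, 1 atm) at B3LYP-D3(BJ)/def2-SVP in the gas phase lowers the barrier, counted from the reactant at its lowest located minimum, by 2.3 kcal/mol. Treating the low modes after Grimme gives a 44.8 kcal/mol barrier in free energy (low modes after Grimme, 1 atm) above the reactant at its lowest located minimum at ωB97M-V/def2-TZVP//B3LYP-D3(BJ)/def2-SVP in the gas phase. Going from electronic energy to free energy (low modes after Grimme, 1 atm) at B3LYP-D3(BJ)/def2-SVP in the gas phase lowers the barrier, counted from the reactant at its lowest located minimum, by 2.4 kcal/mol. The standard state is the last choice of this kind, and the harmonic treatment then has a 44.9 kcal/mol barrier in free energy (harmonic, 1 M) above the reactant at its lowest located minimum at ωB97M-V/def2-TZVP//B3LYP-D3(BJ)/def2-SVP in the gas phase. The Grimme treatment has a 44.8 kcal/mol barrier in free energy (low modes after Grimme, 1 M) above the reactant at its lowest located minimum at ωB97M-V/def2-TZVP//B3LYP-D3(BJ)/def2-SVP in the gas phase.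

Where does the count start? The minimum at the reactant end of the path is a starting point of its own, and from there the calculation has a 47.0 kcal/mol barrier in electronic energy above the minimum at the reactant end of the path at ωB97M-V/def2-TZVP//B3LYP-D3(BJ)/def2-SVP in the gas phase.

Now where the step leads. The step shows a reaction energy of -0.3 kcal/mol in electronic energy between the minima at the two ends of the path at B3LYP-D3(BJ)/def2-SVP in the gas phase. It also shows a reaction energy of -1.5 kcal/mol in electronic energy between the minima at the two ends of the path at ωB97M-V/def2-TZVP//B3LYP-D3(BJ)/def2-SVP in the gas phase. The calculation adds a reaction energy of 1.8 kcal/mol in electronic energy between the separate, relaxed molecules of the two sides at ωB97M-V/def2-TZVP//B3LYP-D3(BJ)/def2-SVP in the gas phase. The blind forecast of 7.0 kcal/mol for the reaction energy in electronic energy between the separate, relaxed molecules of the two sides at ωB97M-V/def2-TZVP//B3LYP-D3(BJ)/def2-SVP in the gas phase was 5.2 kcal/mol too high.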